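In `c1ccc(-[c:2]2[n:3][n:9][n:7](-c3ccoc3)[n:1]2)cc1>>c1ccc([C:2]#[N+:1][N-:7]c2ccoc2)cc1.[N:3]#[N:9]`, what becomes of C2-N3 and N7-N9, the two bonds that have to break, and what stands on each side of the step?

As drawn, from left to right, this step is a loss of dinitrogen from a 2-substituted tetrazole to a nitrile imine.

The reactant `c1ccc(-[c:2]2[n:3][n:9][n:7](-c3ccoc3)[n:1]2)cc1` holds a five-membered ring of one carbon and four nitrogens, running C2, N3, N9, N7, N1 and back to C2. C2 carries a phenyl ring. N7 carries a furan ring, attached through a furan carbon that is not bonded to the furan oxygen. C2-N3 breaks, which cuts the five-membered ring between its carbon and N3. N7-N9 breaks, which cuts the same ring between N7 and N9. These two cuts separate the pair N3 and N9 from the other three ring atoms. No bond on the product side joins two atoms that were unbonded in the reactant: what is new there lies in bonds between former ring neighbours.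

The larger product, `c1ccc([C:2]#[N+:1][N-:7]c2ccoc2)cc1`, is an open chain of three atoms, with N1 between C2 and N7, the phenyl ring on C2 and the furan ring on N7. C2-N1 is drawn as a triple bond in this product. The other product, `[N:3]#[N:9]`, is dinitrogen, with N3 and N9 joined by a triple bond and carrying no substituent. The chain is drawn with a formal positive charge on N1 and a formal negative charge on N7.

The comparison is of electronic energies in the gas phase; reaction energies are differences between the separate, relaxed molecules of the two sides; both levels are run on one set of geometries, from B3LYP-D3(BJ)/def2-SVP.

This step's reaction energy reads 18.1 kcal/mol at B3LYP/def2-SVP and 22.3 kcal/mol at B3LYP-D3(BJ)/def2-SVP; the shift is +4.2 kcal/mol.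

Among the 274 steps counted for this class, shifts run from +2.9 kcal/mol to +4.3 kcal/mol in eight cases of ten, with a median of +3.6 kcal/mol; this step is among those counted and lies inside that span.

Given a further step of the class, add 3.6 kcal/mol to its reaction energy at B3LYP/def2-SVP to estimate the one at B3LYP-D3(BJ)/def2-SVP, give or take 0.7 kcal/mol, that span's farthest reach from its median; what the margin covers is the shift's spread among the counted steps, not the error of either level.

Worked on this step, 18.1 kcal/mol plus 3.6 kcal/mol makes 21.7 kcal/mol; the value computed at B3LYP-D3(BJ)/def2-SVP is 22.3 kcal/mol; the difference, 0.6 kcal/mol, is inside the margin.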